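`C[C:9](C)=[N+:8]=[N-:6].C1COC([C:1]#[CH:7])O1`

We begin with the ring of atoms in which the bonds change: at the saddle point the reacting atoms form a ring of five atoms, C9, N8, N6, C7 and C1. Let us put the step on the board as drawn: `C[C:9](C)=[N+:8]=[N-:6].C1COC([C:1]#[CH:7])O1>>C[C:9]1(C)[N:8]=[N:6][CH:7]=[C:1]1C1OCCO1`. As drawn, from left to right, this step is a 1,3-dipolar cycloaddition of a diazo compound to an alkyne.

Now we read the drawing. C9 carries two methyl groups and is bonded to N8, and N6 is the end of the diazo unit. C7 is the alkyne carbon with the hydrogen, and C1 is the alkyne carbon that bears the ring with two oxygens. Two bonds form, C9-C1 and N6-C7. C9-N8 drops to a single bond, and C1-C7 is triple on the left of the arrow and double on the right.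

The saddle point and the minima on both sides are optimised at B3LYP-D3(BJ)/def2-SVP, and each of the other levels is a single point on those structures. So we have three questions for the board. How high is the barrier at the level of the optimisation? What does each of the other levels give for this same saddle point? And how far does each of those numbers lie from the first one?

Unless something else is named, an energy here is an electronic energy at B3LYP-D3(BJ)/def2-SVP in the gas phase and a barrier is counted from the complex of the two partners. For our step the calculation finds a 13.3 kcal/mol barrier at B3LYP-D3(BJ)/def2-SVP in the gas phase, in electronic energy, above the complex of the two partners. Now the single points, one entry at a time. The first entry is a 14.5 kcal/mol barrier at M06-2X/6-311+G(d,p)//B3LYP-D3(BJ)/def2-SVP in the gas phase, in electronic energy, above the complex of the two partners. Beside it we write a 12.9 kcal/mol barrier at PBE0-D3(BJ)/def2-TZVP//B3LYP-D3(BJ)/def2-SVP in the gas phase, in electronic energy, above the complex of the two partners. The third entry is a 14.8 kcal/mol barrier at ωB97M-V/def2-TZVP//B3LYP-D3(BJ)/def2-SVP in the gas phase, in electronic energy, above the complex of the two partners. Two entries remain, and the first of them is a 15.2 kcal/mol barrier at ωB97X-D/6-311+G(d,p)//B3LYP-D3(BJ)/def2-SVP in the gas phase, in electronic energy, above the complex of the two partners. The row closes with a 16.5 kcal/mol barrier at ωB97X-D/def2-TZVP//B3LYP-D3(BJ)/def2-SVP in the gas phase, in electronic energy, above the complex of the two partners.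

Next come the reaction energies, starting again from the level of the optimisation. The calculation puts the step at a -53.7 kcal/mol reaction energy at B3LYP-D3(BJ)/def2-SVP in the gas phase, in electronic energy, between the minima at the two ends of the path. The first single point has a -56.2 kcal/mol reaction energy at M06-2X/6-311+G(d,p)//B3LYP-D3(BJ)/def2-SVP in the gas phase, in electronic energy, between the minima at the two ends of the path. The second entry reads as a -60.5 kcal/mol reaction energy at PBE0-D3(BJ)/def2-TZVP//B3LYP-D3(BJ)/def2-SVP in the gas phase, in electronic energy, between the minima at the two ends of the path. We add a -58.7 kcal/mol reaction energy at ωB97M-V/def2-TZVP//B3LYP-D3(BJ)/def2-SVP in the gas phase, in electronic energy, between the minima at the two ends of the path. Then we write a -58.9 kcal/mol reaction energy at ωB97X-D/6-311+G(d,p)//B3LYP-D3(BJ)/def2-SVP in the gas phase, in electronic energy, between the minima at the two ends of the path. The row closes with a -57.2 kcal/mol reaction energy at ωB97X-D/def2-TZVP//B3LYP-D3(BJ)/def2-SVP in the gas phase, in electronic energy, between the minima at the two ends of the path.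

Now we return to the barrier and set each single point against the number we started from, in the same order. With B3LYP-D3(BJ)/def2-SVP as the reference, M06-2X/6-311+G(d,p)//B3LYP-D3(BJ)/def2-SVP gives a barrier, counted from the complex of the two partners, that is 1.2 kcal/mol higher, in electronic energy in the gas phase. On the second line, with B3LYP-D3(BJ)/def2-SVP as the reference, PBE0-D3(BJ)/def2-TZVP//B3LYP-D3(BJ)/def2-SVP moves the barrier, counted from the complex of the two partners, by no more than 0.4 kcal/mol, in electronic energy in the gas phase: the two values count as about the same. On the third, with B3LYP-D3(BJ)/def2-SVP as the reference, ωB97M-V/def2-TZVP//B3LYP-D3(BJ)/def2-SVP gives a barrier, counted from the complex of the two partners, that is 1.5 kcal/mol higher, in electronic energy in the gas phase. On the fourth, with B3LYP-D3(BJ)/def2-SVP as the reference, ωB97X-D/6-311+G(d,p)//B3LYP-D3(BJ)/def2-SVP gives a barrier, counted from the complex of the two partners, that is 1.9 kcal/mol higher, in electronic energy in the gas phase. And on the fifth, with B3LYP-D3(BJ)/def2-SVP as the reference, ωB97X-D/def2-TZVP//B3LYP-D3(BJ)/def2-SVP gives a barrier, counted from the complex of the two partners, that is 3.2 kcal/mol higher, in electronic energy in the gas phase.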